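`CC(C)/[CH:3]=[S+:6]/[O-:5].C1CC1[CH:4]=[CH2:9]>>CC(C)[C@H:3]1[S:6][O:5][C@H:4](C2CC2)[CH2:9]1`

`CC(C)/[CH:3]=[S+:6]/[O-:5].c1csc([CH:4]=[CH2:9])c1>>CC(C)[C@H:3]1[S:6][O:5][C@H:4](c2cccs2)[CH2:9]1`

The two reactions shown share their class: either one, taken from left to right as drawn, is a 1,3-dipolar cycloaddition of a sulfine (a thiocarbonyl oxide) to an alkene.

A single change between the two drawings: C4 carries a cyclopropyl group in the cyclopropyl member and a 2-thienyl group in the 2-thienyl member. Left-hand side, in each: two molecules. One is the sulfine, with an isopropyl group and a hydrogen on C3, a double bond between C3 and S6, and O5 on S6, where S6 is formally positive and O5 formally negative. The other is the alkene, with C4 double-bonded to C9, a methylene end. Right-hand side, in each: one molecule, a saturated ring of five atoms running C3, S6, O5, C4, C9 and back to C3. New on the right: C3-C9 forms and O5-C4 forms. Gone from the left: the double bond of C3-S6, which drops to a single bond, and that of C9-C4, which also drops to a single bond. The formal charges on S6 and O5 are gone too, and C3 and C4 are drawn as stereocentres on the right. On both sides the changed group is bonded directly to C4, an atom whose bonds change: on the left an alkene carbon, on the right a ring carbon bonded to O5 and C9.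

Lower means more negative or less positive, and a lower member is named only where the two differ by more than 1.0 kcal/mol; neither the level nor the medium changes: each number is a reaction energy at B3LYP-D3(BJ)/def2-SVP in the gas phase; either member's reaction energy is a difference between the separate, relaxed molecules of the two sides: right-hand side less left-hand side; neither kind of energy has structures of its own: structures and harmonic frequencies are those of B3LYP-D3(BJ)/def2-SVP; the conditions behind a free energy are an ideal gas at 1 atm for each molecule, and 298.15 K; where two molecules become one, the free motion of two is traded for vibration in one, and the entropy so lost puts the reaction energy in free energy above the electronic one.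

For the reaction energy in electronic energy the calculation returns -45.3 kcal/mol for the cyclopropyl member and -42.0 kcal/mol for the 2-thienyl member; the difference comes to 3.3 kcal/mol, and the lower value belongs to the cyclopropyl member.

In free energy, -26.6 kcal/mol is computed as the reaction energy of the cyclopropyl member, -23.9 kcal/mol as that of the 2-thienyl member: the cyclopropyl member is lower in reaction energy by 2.7 kcal/mol.

The 2-thienyl member's reaction energy less the cyclopropyl member's equals the energy of an exchange on paper, in which the 2-thienyl member's reaction runs forwards and the cyclopropyl member's backwards.

The cyclopropyl member's reaction energy shifts by +18.7 kcal/mol between electronic energy and free energy; the 2-thienyl member's shifts by +18.1 kcal/mol; the difference between the two changes by 0.6 kcal/mol, from +3.3 kcal/mol to +2.7 kcal/mol.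

For 480 pairs from 376 reactions of the class, a pair's difference changes by a median of 0.5 kcal/mol, against 18.6 kcal/mol for a reaction energy alone, both as sizes; in eight pairs out of ten the change is 1.0 kcal/mol or less; ranking is possible in electronic energy for 374 pairs: in free energy the ranking comes out the same in 337, opposite in none, too close to call in 37; that count includes this pair.

Looking ahead to the next pair of this class, no correction is applied: the difference in electronic energy is taken over in free energy, and eight times out of ten that misses by 1.0 kcal/mol or less; of the 374 ranked pairs the ranking survives in 337; the 0.5 kcal/mol of a difference compares with 18.6 kcal/mol for a reaction energy on its own: at least double; the 1.0 kcal/mol reflects how the differences scatter, not how accurate the harmonic treatment is.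

Held against that rule, this pair's difference changes by 0.6 kcal/mol, within the rule's 1.0 kcal/mol; and the cyclopropyl member keeps the lower reaction energy from electronic energy to free energy.

How often such an estimate holds was counted on some computed cases of the class; for further cases it may hold less often.

A basis as small as def2-SVP describes oxidised sulfur poorly. On the same geometries the more reliable ωB97M-V/def2-TZVP gives electronic reaction energies of -36.9 kcal/mol for the cyclopropyl member and -34.4 kcal/mol for the 2-thienyl member.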